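Trace the step `C[S@:8]([CH2:9][CH:7]=[CH2:2])=[N:6]C(=O)c1ccc([N+](=O)[O-])cc1>>C[S:8][N:6](C(=O)c1ccc([N+](=O)[O-])cc1)[CH2:2][CH:7]=[CH2:9]` along its path: state which bonds change, where the transition state lies, how high the barrier is and in what sequence the bonds move.

On the left, sulfur S8 carries three groups: a methyl group, the allyl chain attached through its methylene carbon C9, and N6, to which it is drawn with a double bond. N6 bears a benzoyl group whose ring has a nitro group para to the carbonyl. The allyl chain runs from C9 through C7 to the terminal methylene carbon C2, and its double bond lies between C7 and C2. S8 is drawn as a stereocentre. On the right, N6 carries three groups: the same benzoyl group, S8 with its methyl group, and the chain now attached through C2, with its double bond between C7 and C9. The sulfur-nitrogen link is drawn single there.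

As drawn, from left to right, this step is a [2,3] rearrangement of an allyl sulfilimine to an N-allyl sulfenamide.

Comparing the two sides gives the changes. C2-N6 forms and C9-S8 breaks. C2-C7 drops to a single bond, and C7-C9 rises to a double bond. The methyl group and the benzoyl group keep their places on S8 and N6.

For every energy that comes next, barriers are counted from the minimum at the reactant end of the path; unless something else is named they are given in electronic energy, in the gas phase, at B3LYP-D3(BJ)/def2-SVP. For the changing bonds, bond orders are Wiberg bond orders in the IAO basis and charges are IAO charges.

Along the path the atoms to watch are C2 with N6 and C9 with S8: at 24% of the stretch of the path in which the bonds change the electronic energy at B3LYP-D3(BJ)/def2-SVP in the gas phase is 14.3 kcal/mol above the minimum at the reactant end of the path, with C2-N6 at 2.64 Å (bond order 0.09), C9-S8 at 2.18 Å (0.62). Where does the transition state lie? The transition state comes at 48% of the stretch of the path in which the bonds change. How high does it stand? The transition state carries a 17.2 kcal/mol barrier in electronic energy above the minimum at the reactant end of the path at B3LYP-D3(BJ)/def2-SVP in the gas phase; beside it stands a 28.2 kcal/mol barrier in electronic energy above the minimum at the reactant end of the path at ωB97M-V/def2-TZVP//B3LYP-D3(BJ)/def2-SVP in the gas phase.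

How far have C2-N6 and C9-S8 changed at the transition state? The two forming and breaking bonds have made 40% of their change in bond order at the transition state, on average: by that measure (under 40% early, over 60% late) it is central; where it lies on the way, in per cent of the stretch, is another measure. Do C2-N6 and C9-S8 change together or one after the other? Along the path C2-N6 lags behind C9-S8. Along the path the bonds change in one stage. Of the bonds drawn as changing, C9-S8 reaches half of its change at 44% of the stretch of the path in which the bonds change, while C2-N6 reaches half of its change at 67% of that stretch.

Then C2 with N6 and C9 with S8 come up again: at 75% of the stretch of the path in which the bonds change the electronic energy at B3LYP-D3(BJ)/def2-SVP in the gas phase is 11.4 kcal/mol above the minimum at the reactant end of the path, with C2-N6 at 1.91 Å (bond order 0.61), C9-S8 at 2.71 Å (0.14). At 75% of that stretch the path is not yet at its end: the energy there lies 28.9 kcal/mol above the minimum at the product end of the path. The step shows a reaction energy in electronic energy between the minima at the two ends of the path at B3LYP-D3(BJ)/def2-SVP in the gas phase that comes to -17.5 kcal/mol. The def2-SVP basis is too small for the bonds of oxidised sulfur. With the geometries unchanged, a better level, ωB97M-V/def2-TZVP, gives this step a reaction energy of -11.8 kcal/mol.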